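`CC(C)C/[C:4]([CH-:1][N+:8]#[C:7]C)=[N:9]\C`

A methyl group sits on C7, an isobutyl group on C4 and a second methyl group on N9 in the step `CC(C)C/[C:4]([CH-:1][N+:8]#[C:7]C)=[N:9]\C>>CC(C)C[c:4]1[cH:1][n:8][c:7](C)[n:9]1C`. The step drawn here, read from left to right, is a ring closure of a C-imidoyl nitrile ylide to an imidazole. The reactant is an open chain with C7 at one end and N9 at the other. C4 carries the isobutyl group, is doubly bonded to N9 and singly bonded to C1. C1 bears one hydrogen and a formal negative charge. Its other neighbour is N8, which bears a formal positive charge and is triply bonded to C7. In the reactant, C7 therefore has only two neighbours: N8 and its methyl carbon. The product is an imidazole, with a five-membered ring and no formal charges. C7-N9 is the one new bond, and it closes the ring; no bond is gone. C7 now stands between two nitrogens, N8 and N9, and N9 is bonded to three carbons: C4, C7 and its methyl carbon. With the product written in localised double bonds, C1-C4 rises to a double bond and C4-N9 drops to a single bond. C7-N8, triple in the reactant, is drawn double in the product. The comparison is of electronic energies in the gas phase; both levels are run on one set of geometries, from B3LYP-D3(BJ)/def2-SVP; reaction energies are differences between the reactant and the product, each at its lowest located minimum. This step's reaction energy is -61.2 kcal/mol at B3LYP-D3(BJ)/def2-SVP and -57.9 kcal/mol at B3LYP-D3(BJ)/def2-TZVP: a shift of +3.3 kcal/mol. Within the class, over 43 counted steps, the shift has a median of +3.0 kcal/mol, eight of ten from +2.6 kcal/mol to +3.6 kcal/mol; among those counted, this step lies inside that span. As to a further step of the class, add 3.0 kcal/mol to the value at B3LYP-D3(BJ)/def2-SVP, and the result estimates that step's reaction energy at B3LYP-D3(BJ)/def2-TZVP, with a margin of 0.6 kcal/mol, that span's farthest reach from its median; such a margin covers the move from one level to the other and says nothing of the error left at the second. Worked on this step, -61.2 kcal/mol plus 3.0 kcal/mol makes -58.2 kcal/mol; at B3LYP-D3(BJ)/def2-TZVP the calculation gives -57.9 kcal/mol; the two values lie 0.3 kcal/mol apart, inside the margin. This step's reaction energy is better taken from ωB97M-V/def2-TZVP, which on the same geometries gives -67.9 kcal/mol.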